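`C[N+:3](=[CH2:1])[CH2-:8].CO/[CH:9]=[CH:4]/C>>CO[C@@H:9]1[CH2:8][N:3](C)[CH2:1][C@H:4]1C`

`C[N+:3](=[CH2:1])[CH2-:8].C/[CH:4]=[CH:9]/CO>>C[N:3]1[CH2:1][C@H:4](C)[C@@H:9](CO)[CH2:8]1`

Taken from left to right as drawn, each of the two reactions is a 1,3-dipolar cycloaddition of an azomethine ylide to an alkene.

In both reactions the same azomethine ylide stands on the left-hand side: C1 is doubly bonded to N3, N3 also bears C8 and a methyl group, and the formal charges lie on N3 and C8. Beside it stands an alkene with C4, which bears a methyl group, and C9 as its two carbons. On the right-hand side of each reaction stands one product, a five-membered ring of N3, C1, C4, C9 and C8. This ring contains two bonds that the left-hand side lacks, C1-C4 and C8-C9. C1-N3 drops to a single bond, C4-C9 drops to a single bond, and the formal charges are gone. The one group changed is that on C9: the methoxy member has a methoxy group, bonded through its oxygen, and the hydroxymethyl member has a hydroxymethyl group, bonded through its carbon. On each side of each reaction, this group sits on C9 itself, an atom whose bonds change.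

Neither the kind of energy nor the medium changes: each number is an electronic reaction energy in the gas phase; the structures of reactants and products were optimised once, at B3LYP-D3(BJ)/def2-SVP, and both levels use them; a difference of 1.0 kcal/mol or less is too close to call; above that, the lower reaction energy is the more negative or less positive one; both reaction energies are defined alike: the difference between the separate, relaxed molecules of the two sides, with the left-hand side subtracted. At M06-2X/def2-TZVP the reaction energy of the methoxy member is -66.2 kcal/mol and that of the hydroxymethyl member -72.8 kcal/mol: a difference of 6.6 kcal/mol, and the hydroxymethyl member lies lower. At ωB97M-V/def2-TZVP, -70.5 kcal/mol is computed as the reaction energy of the methoxy member, -76.8 kcal/mol as that of the hydroxymethyl member; the difference comes to 6.3 kcal/mol, and the lower value belongs to the hydroxymethyl member. On paper, the hydroxymethyl member's reaction forwards and the methoxy member's backwards add up to an exchange, whose energy is the hydroxymethyl member's reaction energy less the methoxy member's. The step from M06-2X/def2-TZVP to ωB97M-V/def2-TZVP changes the reaction energy of the methoxy member by -4.3 kcal/mol and that of the hydroxymethyl member by -4.0 kcal/mol: the difference goes from -6.6 kcal/mol to -6.3 kcal/mol, a change of 0.3 kcal/mol. For 603 counted pairs from 487 reactions of the class, by size, reaction energies shift by 4.4 kcal/mol in the median and differences change by 0.3 kcal/mol; eight in ten differences change by no more than 0.7 kcal/mol; a lower member can be named at M06-2X/def2-TZVP in 473 pairs: at ωB97M-V/def2-TZVP the same member is lower in 445, the other in none, and the call is too close in 28; this pair is one of the pairs counted for the class. Given a further pair from this class, the difference at M06-2X/def2-TZVP serves as the estimate at ωB97M-V/def2-TZVP, to within 0.7 kcal/mol eight times out of ten; the lower member stays the lower in 445 of 473 pairs that can be ranked; single reaction energies are shifted at least twice as much, 4.4 kcal/mol against 0.3 kcal/mol in the median; what is measured is the change of level, not the error of either level. This pair's own difference changes by 0.3 kcal/mol between the two settings, within the rule's 0.7 kcal/mol; at M06-2X/def2-TZVP as at ωB97M-V/def2-TZVP, the lower reaction energy belongs to the hydroxymethyl member.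

How often such an estimate holds was counted on some computed cases of the class; for further cases it may hold less often.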